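`Fc1ccccc1[C:6]#[N+:3][O-:2].FC(F)(F)[C:8]#[CH:7]>>Fc1ccccc1-[c:6]1[n:3][o:2][cH:7][c:8]1C(F)(F)F`

`Fc1ccccc1[C:6]#[N+:3][O-:2].C[C:8]#[CH:7]>>C[c:8]1[c:6](-c2ccccc2F)[n:3][o:2][cH:7]1`

The two reactions drawn here belong to one class: read from left to right, each is a 1,3-dipolar cycloaddition of a nitrile oxide to an alkyne.

The trifluoromethyl member and the methyl member share one partner: a nitrile oxide whose carbon C6 is bonded to a benzene ring, with fluorine on the ring carbon next to the point of attachment. Its chain runs C6, N3, O2, with a triple bond C6-N3, a formal positive charge on N3 and a formal negative charge on O2. The other partner in each member is a terminal alkyne with the triple bond C8-C7, and C7 bears a hydrogen. The bond changes as drawn are common to both reactions. Two bonds form: C6-C8 joins the nitrile oxide carbon to the inner alkyne carbon, and O2-C7 joins the oxygen to the terminal alkyne carbon. No bond is drawn as breaking. C6-N3 and C8-C7 are triple bonds in the reactants and double bonds of the ring in the product, where the formal charges are gone. The one group that is changed stands on C8: a trifluoromethyl group in the trifluoromethyl member, a methyl group in the methyl member. C8 is an atom at which a new bond forms, and the group is bonded directly to it. Each product is an isoxazole, a five-membered ring running O2, N3, C6, C8, C7 and closing back to O2. The fluorophenyl ring stands on C6, the changed group on the neighbouring C8, and the hydrogen on C7.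

Gaps of 1.0 kcal/mol or less are left uncalled; either member's barrier starts from the separated molecules; one set of geometries, from the gas phase, serves both media; the kind of energy and the level stay the same throughout: electronic energy, at B3LYP-D3(BJ)/def2-SVP.

The trifluoromethyl member comes to a barrier of 6.7 kcal/mol in the gas phase, the methyl member to one of 12.4 kcal/mol: the trifluoromethyl member has the lower barrier, by 5.7 kcal/mol.

For the trifluoromethyl member the barrier in a conductor-like polarizable continuum model of toluene is 7.7 kcal/mol, for the methyl member it is 13.3 kcal/mol, a gap of 5.6 kcal/mol with the trifluoromethyl member as the lower.

Set against the gas phase, the conductor-like model of toluene moves the trifluoromethyl member's barrier by +1.0 kcal/mol and the methyl member's by +0.9 kcal/mol; the gap, the methyl member's barrier less the trifluoromethyl member's, goes from +5.7 kcal/mol to +5.6 kcal/mol: a move of 0.1 kcal/mol.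

Across 342 counted pairs of 234 reactions in this class, a single barrier moves by a median of 1.1 kcal/mol, the gap of a pair by a median of 0.2 kcal/mol, signs left aside; eight of ten gaps stay within 0.5 kcal/mol; of the 180 pairs with a called gap in the gas phase the order is the same in the conductor-like model of toluene for 162, the other way round for none and too close to call for 18; this pair is among those counted.

As for a further pair of this class, the gap in the gas phase stands for the gap in the conductor-like model of toluene, give or take 0.5 kcal/mol in eight cases of ten; a barrier by itself moves by 1.1 kcal/mol in the median, at least twice as far as a gap (0.2 kcal/mol); how true the continuum model is lies outside these numbers.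

This pair's gap moves by 0.1 kcal/mol, within the allowance of 0.5 kcal/mol; and the order stands: the lower barrier is the trifluoromethyl member's in the gas phase and in the conductor-like model of toluene.

How often such an estimate holds was counted on some computed cases of the class; for further cases it may hold less often.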